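`CO/[CH:9]=[CH:8]/[CH:7]=[CH:5]/C.FC(F)(F)[CH:6]=[O:3]>>CO[C@@H:9]1[CH:8]=[CH:7][C@H:5](C)[C@@H:6](C(F)(F)F)[O:3]1`

`C/[CH:5]=[CH:7]/[CH:8]=[CH:9]/Cl.FC(F)(F)[CH:6]=[O:3]>>C[C@H:5]1[CH:7]=[CH:8][C@@H:9](Cl)[O:3][C@@H:6]1C(F)(F)F`

The two reactions shown share their class: either one, taken from left to right as drawn, is a hetero-Diels-Alder reaction of a diene with a heterodienophile.

One group separates the two reactions: the methoxy member has a methoxy group on C9 where the chloro member has a chlorine atom. On the left-hand side of each reaction stand two molecules. One is an open-chain diene with double bonds at C8-C9 and C5-C7 and a methyl group on C5. The other, in both members, is trifluoroacetaldehyde, with its carbon-oxygen double bond at C6-O3 and a trifluoromethyl group on C6. On the right-hand side stands one molecule, a six-membered ring made up of O3, C9, C8, C7, C5 and C6. Its new bonds are these: C5-C6 forms between the methyl-bearing end of the diene and the aldehyde carbon, and C9-O3 forms between the other end of the diene and the aldehyde oxygen. C6-O3 drops to a single bond, C5-C7 drops to a single bond, and C8-C9 drops to a single bond. C7-C8 rises to a double bond. The changed group stands on C9 on both sides, directly on an atom whose bonds change: on the left C9 is an end carbon of the diene, and on the right it is the ring carbon bonded to O3.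

Only the medium changes; the reaction energies stay electronic and at B3LYP-D3(BJ)/def2-SVP; both reaction energies are defined alike: the difference between the separate, relaxed molecules of the two sides, with the left-hand side subtracted; two reaction energies within 1.0 kcal/mol of each other are too close to call; otherwise the more negative one is named as the lower; reactants and products keep their gas-phase structures, and the solvent model is applied to these in a single-point calculation. In the gas phase the methoxy member shows a reaction energy of -36.6 kcal/mol, the chloro member one of -37.6 kcal/mol: a difference of 1.0 kcal/mol, too close to call. In a conductor-like polarizable continuum model of toluene the reaction energy of the methoxy member is -35.5 kcal/mol and that of the chloro member -37.0 kcal/mol: the chloro member is lower in reaction energy by 1.5 kcal/mol. Subtracting the methoxy member's reaction energy from the chloro member's gives the energy of a formal exchange: the chloro member's reaction forwards, the methoxy member's backwards. On going from the gas phase to the conductor-like model of toluene the reaction energy of the methoxy member shifts by +1.1 kcal/mol, the one of the chloro member by +0.6 kcal/mol; the difference between the two changes by 0.5 kcal/mol, from -1.0 kcal/mol to -1.5 kcal/mol. Within the class (479 counted pairs from 470 reactions), 0.3 kcal/mol is the median size of a difference's change, 1.1 kcal/mol that of a reaction energy's shift; in eight pairs out of ten the change is 0.7 kcal/mol or less; a lower member is named in the gas phase in 337 pairs; in the conductor-like model of toluene that member stays lower in 324, gives way in none, and the call is too close in 13; the pairs counted for the class include this pair. If a pair is a new one of this class, estimate the difference in the conductor-like model of toluene by the one in the gas phase; eight times out of ten the two lie within 0.7 kcal/mol; the lower member stays the lower in 324 of 337 pairs that can be ranked; for a single reaction energy the median shift is 1.1 kcal/mol: at least twice a difference's 0.3 kcal/mol; the counts compare one setting with the other and give no verdict on the continuum model. Held against that rule, this pair's difference changes by 0.5 kcal/mol, within the rule's 0.7 kcal/mol; in the gas phase no lower member can be named, while in the conductor-like model of toluene the chloro member lies lower.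

How often such an estimate holds was counted on some computed cases of the class; for further cases it may hold less often.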